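`[N-:1]=[N+:8]=[O:5].COC(=O)C1=CC(=O)[CH:2]=[CH:4]C1=O`

Let us take this case bond by bond, and you follow along with the structures. Two bonds have to be made: O5-C2 forms, and N1-C4 forms. No bond is marked as breaking. The whole change is `[N-:1]=[N+:8]=[O:5].COC(=O)C1=CC(=O)[CH:2]=[CH:4]C1=O>>COC(=O)C1=CC(=O)[C@@H:2]2[O:5][N:8]=[N:1][C@@H:4]2C1=O`.

Look at the two partners. The small one, `[N-:1]=[N+:8]=[O:5]`, is a chain of three atoms, with N1 at one end, O5 at the other end and N8 in the middle. As drawn, N1 carries the negative formal charge and N8 the positive one. The other partner, `COC(=O)C1=CC(=O)[CH:2]=[CH:4]C1=O`, is a ring of six carbon atoms with two ring carbonyl groups and two carbon-carbon double bonds. One of these double bonds bears the methyl ester group. Which one reacts? The one without the ester, C2-C4, each end carrying a hydrogen and each end standing next to a carbonyl carbon.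

Now read the product, `COC(=O)C1=CC(=O)[C@@H:2]2[O:5][N:8]=[N:1][C@@H:4]2C1=O`. O5 sits on C2 and N1 sits on C4, so a new five-membered ring is fused onto the six-membered one. What else does the drawing show? C2-C4 drops to a single bond, and O5-N8 drops to a single bond as well. At the saddle point the reacting atoms form a ring of five atoms: C2, O5, N8, N1 and C4.

That leaves you with questions that the drawing alone leaves open. How do the two new bonds stand as the partners move along the path? Where on the path does the transition state lie? How high is the barrier?

Two conventions come in here, and then we walk. For the bond orders, the bond orders are of Wiberg's kind, in the IAO basis. For the energies, unless something else is named, an energy here is an electronic energy at B3LYP-D3(BJ)/def2-SVP in the gas phase, and a barrier is counted from the complex of the two partners.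

Take a point on the reactant side of the path, and look at the two gaps, from O5 to C2 and from N1 to C4. 26% into the stretch of the path in which the bonds change, the electronic energy at B3LYP-D3(BJ)/def2-SVP in the gas phase stands at 23.0 kcal/mol above the complex of the two partners; O5-C2 is 2.24 Å long (bond order 0.14), N1-C4 is 2.21 Å long (0.18).

Where is the top? By the computed path, the transition state comes at 53% of the stretch of the path in which the bonds change. How is that position judged? Judged by how far the bond changes have come, the transition state is central. And is there a pause anywhere on the way? Along the path the bonds change in one stage.

How do you pin each new bond to a place on the path? You ask where its change reaches the midpoint. For the oxygen end, O5-C2 reaches half of its change at 60% of the stretch of the path in which the bonds change. For the nitrogen end, N1-C4 reaches half of its change at 52% of that stretch.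

Now the height. At the saddle point the calculation gives a barrier of 29.9 kcal/mol in electronic energy above the complex of the two partners at B3LYP-D3(BJ)/def2-SVP in the gas phase. On the same geometries, the second method yields a barrier of 32.4 kcal/mol in electronic energy above the complex of the two partners at ωB97M-V/def2-TZVP//B3LYP-D3(BJ)/def2-SVP in the gas phase.

Finally, move to the product end. Look once again at the same two distances and their bond orders, now inside the five-membered ring of the product. 96% into the stretch of the path in which the bonds change, the electronic energy at B3LYP-D3(BJ)/def2-SVP in the gas phase stands at 12.5 kcal/mol above the complex of the two partners; O5-C2 is 1.58 Å long (bond order 0.82), N1-C4 is 1.56 Å long (0.90).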